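To the forecaster the step looked like a double shift across one carbon-carbon bond, in which two groups would trade places. The structures as drawn give the frame. In the reactant `C[CH:4]([N:1]=O)[CH:8](C)CN` the nitroso nitrogen N1 sits on C4, which also carries a methyl group, and H8 sits on C8, which carries a methyl group and the aminomethyl group. In the product `C[CH2:4][C:8](C)(CN)[N:1]=O` the two have changed places. C8-H8 breaks and C4-H8 forms. C4-N1 breaks and C8-N1 forms. The four reacting atoms, C4, C8, N1 and H8, make up a ring of four atoms at the transition state.

The forecaster reasoned that no bond would be wholly broken before a new one forms, so that no intermediate should appear. It reasoned that both migrating groups would be forced into three-centre bridging arrangements at once, and it expected such an exchange to be intrinsically costly. The forecaster therefore expected a high barrier. It thought that placing the nitroso group on the more substituted carbon should be mildly stabilising, so that the product would be a little more stable than the reactant. The forecaster concluded that a roughly thermoneutral exchange of this kind should have a central transition state, with H8 essentially shared between the two carbons. It inferred that the hydrogen transfer should be somewhat short of its midpoint, so that C4-H8 would be somewhat longer than C8-H8. Both bonds to H8 were expected to be stretched beyond a normal carbon-hydrogen bond.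

The geometry comes next. C8-H8 starts out as an ordinary bond to hydrogen, and the optimised structure has C8-H8 at 1.11 Å at the reactant end of the path. At the saddle point the calculation finds C8-H8 at 1.31 Å at the transition state. The forecast of 1.29 Å for C8-H8 is 0.02 Å shorter than the calculated value and counts as a hit. The partner bond to the same hydrogen is C4-H8, which the saddle-point structure shows as C4-H8 at 1.34 Å. For this distance, the forecast of 1.36 Å for C4-H8 is 0.02 Å longer than the calculated value and counts as a hit. In the product it has settled, with C4-H8 at 1.10 Å at the product end of the path.

The nitrogen has its own pair of bonds. The reactant has C4-N1 at 1.50 Å at the reactant end of the path, and the saddle point has C4-N1 at 1.53 Å at the transition state and C8-N1 at 1.53 Å.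

How far has each bond come in terms of bond order? Here bond orders are Wiberg bond orders in the IAO basis and charges are IAO charges, at B3LYP-D3(BJ)/def2-SVP. For the two bonds to hydrogen, C8-H8 has covered 57% of the way to its product bond order at the transition state, and C4-H8 has covered 41% of the way to its product bond order. For the two bonds to nitrogen, C8-N1 has covered 91% of the way to its product bond order, and C4-N1 has covered 11% of the way to its product bond order. Over the whole set, on average the four forming and breaking bonds stand at 50% of their change in bond order. On the position of the saddle point, the blind forecast that the transition state would be central holds: this is a central transition state.

What remains is the height of the climb. For the energies, the level is M06-2X/def2-TZVP//B3LYP-D3(BJ)/def2-SVP in the gas phase and the energies are given in electronic energy, unless something else is named; a barrier is counted from the minimum at the reactant end of the path. Between the two ends the computed path has a -2.3 kcal/mol reaction energy in electronic energy between the minima at the two ends of the path at M06-2X/def2-TZVP//B3LYP-D3(BJ)/def2-SVP in the gas phase. The exchange through the ring of four atoms comes with a barrier of 76.6 kcal/mol in electronic energy above the minimum at the reactant end of the path at M06-2X/def2-TZVP//B3LYP-D3(BJ)/def2-SVP in the gas phase. Against that value, the blind forecast of 62.0 kcal/mol for the barrier in electronic energy above the minimum at the reactant end of the path at M06-2X/def2-TZVP//B3LYP-D3(BJ)/def2-SVP in the gas phase lies 14.6 kcal/mol under the calculated value.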